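Consider `C[S:3]Cc1ccc(F)cc1.COC(=O)[CH2:8][Cl:7]>>COC(=O)[CH2:8][S@@+:3](C)Cc1ccc(F)cc1.[Cl-:7]`. On the left, the sulfur S3 carries two carbon groups: a methyl group and a benzyl group with a fluorine on its ring. The methylene carbon C8 stands between the ester group and the chlorine Cl7. On the right, S3 carries three carbon groups and a positive formal charge, with C8 and its ester group now attached to it, while Cl7 has become a free chloride with a negative formal charge. S3-C8 forms and C8-Cl7 breaks in the same step.

The step drawn here, read from left to right, is a bimolecular alkylation of a sulfide by an alkyl halide to a sulfonium salt.

How high is the barrier of this step? What becomes of that figure as the kind of energy changes, and from which point on the path should it be counted?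

Unless something else is named, an energy here is an electronic energy at ωB97M-V/def2-TZVP on geometries from B3LYP-D3(BJ)/ma-def2-SVP (with p functions on hydrogen) in a conductor-like polarizable continuum model of acetonitrile, and a barrier is counted from the separated molecules; the geometries were optimised in that medium too. On that footing, the calculation gives a barrier in electronic energy above the separated molecules at ωB97M-V/def2-TZVP//B3LYP-D3(BJ)/ma-def2-SVP (with p functions on hydrogen) in a conductor-like polarizable continuum model of acetonitrile that comes to 19.4 kcal/mol. The first correction brings a barrier in electronic energy with zero-point energy above the separated molecules at ωB97M-V/def2-TZVP//B3LYP-D3(BJ)/ma-def2-SVP (with p functions on hydrogen) in a conductor-like polarizable continuum model of acetonitrile that comes to 19.8 kcal/mol. The next entry in the series is a barrier in enthalpy above the separated molecules at ωB97M-V/def2-TZVP//B3LYP-D3(BJ)/ma-def2-SVP (with p functions on hydrogen) in a conductor-like polarizable continuum model of acetonitrile that comes to 20.0 kcal/mol.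

The free energy of activation is the difference in Gibbs energy between the saddle point and its starting point, the quantity that enters the rate constant of a step. For this saddle point the calculation finds a barrier in free energy (harmonic, 1 atm) above the separated molecules at ωB97M-V/def2-TZVP//B3LYP-D3(BJ)/ma-def2-SVP (with p functions on hydrogen) in a conductor-like polarizable continuum model of acetonitrile that comes to 31.5 kcal/mol. The treatment of the low modes enters next, with a barrier in free energy (low modes after Grimme, 1 atm) above the separated molecules at ωB97M-V/def2-TZVP//B3LYP-D3(BJ)/ma-def2-SVP (with p functions on hydrogen) in a conductor-like polarizable continuum model of acetonitrile that comes to 32.9 kcal/mol. The standard state is the remaining setting, and the harmonic route now arrives at a barrier in free energy (harmonic, 1 M) above the separated molecules at ωB97M-V/def2-TZVP//B3LYP-D3(BJ)/ma-def2-SVP (with p functions on hydrogen) in a conductor-like polarizable continuum model of acetonitrile that comes to 29.6 kcal/mol. The route with the low modes after Grimme ends at a barrier in free energy (low modes after Grimme, 1 M) above the separated molecules at ωB97M-V/def2-TZVP//B3LYP-D3(BJ)/ma-def2-SVP (with p functions on hydrogen) in a conductor-like polarizable continuum model of acetonitrile that comes to 31.0 kcal/mol.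

Each of these figures starts from the separated molecules. The two partners also form a complex, and this minimum at the reactant end of the path is a starting point of its own. Counting from it yields a barrier in electronic energy above the complex of the two partners at ωB97M-V/def2-TZVP//B3LYP-D3(BJ)/ma-def2-SVP (with p functions on hydrogen) in a conductor-like polarizable continuum model of acetonitrile that comes to 22.7 kcal/mol. The same zero carries a barrier in free energy (low modes after Grimme, 1 M) above the complex of the two partners at ωB97M-V/def2-TZVP//B3LYP-D3(BJ)/ma-def2-SVP (with p functions on hydrogen) in a conductor-like polarizable continuum model of acetonitrile that comes to 23.0 kcal/mol.

How far apart do the two zeros lie? Counted from the complex of the two partners the barrier in electronic energy at B3LYP-D3(BJ)/ma-def2-SVP (with p functions on hydrogen) in a conductor-like polarizable continuum model of acetonitrile is 4.4 kcal/mol higher than counted from the separated molecules. Keep basis-set superposition in mind: with a double-zeta basis, partners that sit close use each other's basis functions, so the complex and the saddle point both come out a few kcal/mol too low relative to the separated molecules.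

Where does the step lead? The path has a -0.3 kcal/mol reaction energy in electronic energy between the minima at the two ends of the path at ωB97M-V/def2-TZVP//B3LYP-D3(BJ)/ma-def2-SVP (with p functions on hydrogen) in a conductor-like polarizable continuum model of acetonitrile. The same path shows a -4.7 kcal/mol reaction energy in electronic energy between the minima at the two ends of the path at B3LYP-D3(BJ)/ma-def2-SVP (with p functions on hydrogen) in a conductor-like polarizable continuum model of acetonitrile.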